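Reading `O=[c:8]1[o:5][c:1](-c2ccccc2)[n:4][n:7]1-c1cccc(Cl)c1>>O=[C:8]=[O:5].Clc1cccc([N-:7][N+:4]#[C:1]c2ccccc2)c1` from left to right, two bonds have to break, C1-O5 and N7-C8, and no bond is drawn between atoms that were apart. The five-membered ring runs through C8, O5, C1, N4 and N7. C8 carries the carbonyl oxygen, C1 carries a phenyl ring, and N7 carries a chlorinated aryl ring.

As drawn, from left to right, this step is a loss of carbon dioxide from a 1,3,4-oxadiazol-2(3H)-one to a nitrile imine.

What becomes of the atoms that stay bonded? C8-O5 rises to a double bond, and the departing unit is carbon dioxide, with O5 and the carbonyl oxygen both on C8. C1-N4 is drawn as a triple bond in the other product, with a positive formal charge on N4 and a negative one on N7. The chlorinated aryl ring stays on N7, and the phenyl ring stays on C1.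

Where was the saddle point of this step located? It was optimised at B3LYP-D3(BJ)/def2-SVP, in the gas phase, as were the minima on both sides, and every other level in this text is a single point on those geometries. Barriers are counted from the reactant at its lowest located minimum; unless something else is named they are given in electronic energy, in the gas phase, at B3LYP-D3(BJ)/def2-SVP. The geometry's own level assigns the step a barrier in electronic energy above the reactant at its lowest located minimum at B3LYP-D3(BJ)/def2-SVP in the gas phase that comes to 53.2 kcal/mol.

How high is the barrier at the other levels? Take M06-2X/def2-TZVP to begin with. Single points there give a barrier in electronic energy above the reactant at its lowest located minimum at M06-2X/def2-TZVP//B3LYP-D3(BJ)/def2-SVP in the gas phase that comes to 59.2 kcal/mol.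

What about PBE0-D3(BJ)/def2-TZVP? Here the step has a barrier in electronic energy above the reactant at its lowest located minimum at PBE0-D3(BJ)/def2-TZVP//B3LYP-D3(BJ)/def2-SVP in the gas phase that comes to 58.3 kcal/mol.

And ωB97M-V/def2-TZVP? The saddle point now carries a barrier in electronic energy above the reactant at its lowest located minimum at ωB97M-V/def2-TZVP//B3LYP-D3(BJ)/def2-SVP in the gas phase that comes to 60.0 kcal/mol.

One level remains, ωB97X-D/6-311+G(d,p). Its single points yield a barrier in electronic energy above the reactant at its lowest located minimum at ωB97X-D/6-311+G(d,p)//B3LYP-D3(BJ)/def2-SVP in the gas phase that comes to 57.6 kcal/mol.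

Now the reaction energies, for carbon dioxide and the open-chain product apart from each other. The geometry's own level has a reaction energy of 43.2 kcal/mol in electronic energy between the separate, relaxed molecules of the two sides at B3LYP-D3(BJ)/def2-SVP in the gas phase. Next comes a reaction energy of 43.8 kcal/mol in electronic energy between the separate, relaxed molecules of the two sides at M06-2X/def2-TZVP//B3LYP-D3(BJ)/def2-SVP in the gas phase. Then there is a reaction energy of 44.8 kcal/mol in electronic energy between the separate, relaxed molecules of the two sides at PBE0-D3(BJ)/def2-TZVP//B3LYP-D3(BJ)/def2-SVP in the gas phase. The fourth entry is a reaction energy of 47.7 kcal/mol in electronic energy between the separate, relaxed molecules of the two sides at ωB97M-V/def2-TZVP//B3LYP-D3(BJ)/def2-SVP in the gas phase. The fifth is a reaction energy of 43.5 kcal/mol in electronic energy between the separate, relaxed molecules of the two sides at ωB97X-D/6-311+G(d,p)//B3LYP-D3(BJ)/def2-SVP in the gas phase.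

How far does each single-point barrier stand from the one at the geometry's own level? Take the levels in the same sequence.

Beginning as before, set against B3LYP-D3(BJ)/def2-SVP, M06-2X/def2-TZVP//B3LYP-D3(BJ)/def2-SVP raises the barrier, counted from the reactant at its lowest located minimum, by 6.0 kcal/mol, both in electronic energy in the gas phase.

For the next level, set against B3LYP-D3(BJ)/def2-SVP, PBE0-D3(BJ)/def2-TZVP//B3LYP-D3(BJ)/def2-SVP raises the barrier, counted from the reactant at its lowest located minimum, by 5.1 kcal/mol, both in electronic energy in the gas phase.

Third in the sequence, set against B3LYP-D3(BJ)/def2-SVP, ωB97M-V/def2-TZVP//B3LYP-D3(BJ)/def2-SVP raises the barrier, counted from the reactant at its lowest located minimum, by 6.8 kcal/mol, both in electronic energy in the gas phase.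

Fourth and finally, set against B3LYP-D3(BJ)/def2-SVP, ωB97X-D/6-311+G(d,p)//B3LYP-D3(BJ)/def2-SVP raises the barrier, counted from the reactant at its lowest located minimum, by 4.4 kcal/mol, both in electronic energy in the gas phase.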